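`N/[CH:8]=[CH:12]\C[CH3:5].[O:3]=[CH2:1]>>N[CH:8]([CH2:1][OH:3])[CH:12]1C[CH2:5]1` is the first reaction, and `C[N:10]=[O:13].N[CH:4]=[O:2]>>C[N:10]1[O:13][CH:4](N)[O:2]1` is the second. Which has the higher barrier, the enamine that closes a cyclopropane ring while it takes up formaldehyde, or nitrosomethane adding across formamide, and how far apart do the two stand in electronic energy and in free energy?

Start with the enamine `N/[CH:8]=[CH:12]\C[CH3:5]`. Its chain runs over four carbons. C8 carries the amino group, C8-C12 is the double bond, and C12 carries an ethyl group whose methyl end is C5. H5 is one of the hydrogens on that methyl carbon. The partner `[O:3]=[CH2:1]` is formaldehyde: the double bond C1-O3, with two hydrogens on C1 and nothing else.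

The product is `N[CH:8]([CH2:1][OH:3])[CH:12]1C[CH2:5]1`, and it is worth reading slowly, atom by atom. C8 keeps its amino group and its hydrogen, and it now holds C1 as well. C1 is a methylene between C8 and O3. O3 carries the former H5, which makes a hydroxyl group. C12 keeps its one hydrogen and sits in a three-membered ring with C5 and the chain carbon that lay between them. C5 held three hydrogens in the enamine and holds two in the product, where it is a ring methylene.

Bookkeeping for this drawing: three bonds form, namely C8-C1, C12-C5 and O3-H5. One bond breaks, and that is C5-H5. C8-C12 drops to a single bond, and C1-O3 drops to a single bond; both atom pairs stay bonded. New at the end are the hydroxyl group and the cyclopropyl group, and C8 bears four different groups. In the calculation the reacting atoms form a ring of six atoms at the saddle point: C8, C1, O3, H5, C5 and C12 in turn.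

Now the other drawing. Nitrosomethane `C[N:10]=[O:13]` has a methyl group on N10 and a double bond from N10 to O13. Formamide `N[CH:4]=[O:2]` has an amino group and a hydrogen on C4, and a double bond from C4 to O2. The product `C[N:10]1[O:13][CH:4](N)[O:2]1` is a four-membered ring that runs N10, O13, C4, O2 and back to N10. N10 keeps its methyl group, and C4 keeps its amino group and its hydrogen.

Bookkeeping here: two bonds form, N10-O2 and O13-C4. N10-O13 drops to a single bond, and C4-O2 drops to a single bond. Nothing breaks in this drawing. Each oxygen keeps its old partner and picks up a new one. The hydrogens sit on the methyl group, on the amino group and on C4, and every one of them stays on its atom. In the calculation the reacting atoms form a ring of four atoms at the saddle point, and they are the four atoms of the product ring.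

Side by side, both drawings carry an amino group on a carbon that takes a new bond, and in both a carbon-oxygen double bond ends as a single bond. Both products hold a ring. The first reaction's ring is three carbons; the second's has a nitrogen, two oxygens and a carbon. The first reaction moves a hydrogen from carbon to oxygen, and the second moves none. The drawings part ways in plenty of other things too, from the elements involved to the groups left over at the end.

Looking over the changing bonds of both drawings, one or more of the bonds that form or break in the first reaction end at a hydrogen atom, in the second reaction none does; both start from two molecules and end as one; the two are paired because their electronic barriers lie within 5.0 kcal/mol, their heavy atoms within three, they share no molecule and are not of one class.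

Each barrier is counted from the separated molecules; all stand at ωB97M-V/def2-TZVP on geometries from B3LYP-D3(BJ)/def2-SVP in the gas phase. Zero-point and thermal terms come from a frequency calculation at B3LYP-D3(BJ)/def2-SVP, at 298.15 K.

For the first reaction, in kcal/mol: 53.1 in electronic energy, 54.0 with zero-point energy, 52.1 as an enthalpy, 66.6 as a free energy (harmonic, 1 atm), 64.3 as a free energy (low modes after Grimme, 1 M).

From electronic energy to free energy, the second reaction's barrier in kcal/mol reads 49.7 (electronic energy), 51.8 (zero-point energy added), 50.5 (enthalpy), 64.1 (free energy, harmonic, 1 atm), 62.2 (free energy, low modes after Grimme, 1 M).

From 1 atm to 1 M both free-energy barriers fall by 1.9 kcal/mol at 298.15 K (RT ln 24.46): in each reaction two molecules become one saddle point. Apart from the standard state, the last step moves the first reaction's barrier by -0.4 and the second's by 0.0 kcal/mol: the low modes' treatment after Grimme.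

In electronic energy the first reaction's barrier is the higher by 3.4 kcal/mol, in free energy (low modes after Grimme, 1 M) by 2.1 kcal/mol: the gap has shrunk by 1.3 kcal/mol. Step by step, the first reaction's barrier less the second's changes by -1.2 with zero-point energy, by -0.6 on the way to enthalpy, by +0.9 on the way to free energy and by -0.4 kcal/mol in the last step; a plus raises the first reaction's barrier against the second's. The largest of the four parts is that of zero-point energy; among pairs of this kind (a hydrogen at the changing bonds in one reaction alone; both from two molecules to one) chosen as this one is, computed alike, in which one step leads at all, it is that step in 57 of every 100; zero-point energy and the step to free energy pull against each other. With zero-point energy the first reaction's barrier changes by +0.9 and the second reaction's by +2.1 kcal/mol: the lower step is the first reaction's.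

The enamine's C5-H5, the bond that breaks, sits at the methyl end of the ethyl group on C12.

Counted off the drawings, the first reaction has eleven bonds to hydrogen at its start and the second six. Above 2,500 cm-1 the first reaction has eleven modes in the two separate molecules and ten at the saddle point, the second six and six; in both the first count equals the number of bonds to hydrogen atoms; the first reaction has one such mode fewer at its saddle point and one bond to hydrogen that breaks, C5-H5; the second reaction has none fewer and none that breaks.

The modes above 2,500 cm-1 move the first reaction's barrier by -4.3 and the second's by +0.2 kcal/mol: the first reaction's part is the lower; all other modes together move the first's by +5.2 and the second's by +1.9 kcal/mol. In the first reaction all other modes together give more than the modes above 2,500 cm-1 take. The zero-point step is the lower where a hydrogen is among the atoms whose bonds form or break, as in 67 of 100 pairs of this kind; here every pair of the kind is counted, whichever step leads, and only the two zero-point steps are compared.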